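I start with what is drawn. The reactant is `C/[CH:7]=[CH:2]/[CH:4]1CC[C:5]1=O`. It has a ring of four carbons. C5 is the carbonyl carbon of that ring. C4 is the ring carbon next to it, and C4 carries a propenyl side chain. In the chain, C2 is bonded to C4 and doubly bonded to C7. C7 bears a methyl group. The alkene is drawn trans.

The product is `C[CH:7]1[C:5](=O)CC[CH:4]=[CH:2]1`. Now the ring has six members. C5 is still the carbonyl carbon, and it is attached to C7. I list the changes. C5-C4 breaks. C7-C5 forms. C7-C2 drops to a single bond. C2-C4 rises to a double bond. The acyl carbon moves from one end of the unit C4, C2, C7 to the other end.

What would one expect from the structures alone? The forecaster reasoned that the small ring would want to open. It reasoned that cleavage next to the carbonyl should leave two stabilised fragments, an allyl-type radical over the three chain carbons and an acyl-type radical at C5. The forecaster thought that C5 could not reach C7 while still attached to C4, on the mistaken premise that the trans alkene would keep C7 away from the ring (the trans geometry only points the methyl group away). The breaking bond was therefore expected to lengthen almost alone, with the new bond expected to close only afterwards. The forecaster pictured a saddle point at the breaking stage, roughly midway in overall progress. Behind it the forecaster pictured a shallow diradical-like stretch, so that the path would run in two stages. Ring opening and radical stabilisation should, in the forecaster's view, keep the barrier below that of a plain vinylcyclobutane.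

Now I walk the path. Two conventions come in here. For bonding, bond orders are Wiberg bond orders in the IAO basis. For heights, energies are given in electronic energy at B3LYP-D3(BJ)/def2-SVP in the gas phase, unless something else is named, and a barrier is counted from the minimum at the reactant end of the path.

I look at the atoms around C5 near the reactant end: at 3% of the stretch of the path in which the bonds change the electronic energy at B3LYP-D3(BJ)/def2-SVP in the gas phase is 19.6 kcal/mol above the minimum at the reactant end of the path, with C7-C5 at 2.65 Å (bond order 0.06), C5-C4 at 1.61 Å (0.86).

Next I want the top. Where does the saddle point sit? In the calculation, the transition state comes at 47% of the stretch of the path in which the bonds change. On its position: the blind forecast that the transition state would be central holds: judged by how far the bond changes have come, the transition state is central.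

I look around C5 again, at a point beside that spot: at 50% of the stretch of the path in which the bonds change the electronic energy at B3LYP-D3(BJ)/def2-SVP in the gas phase is 41.2 kcal/mol above the minimum at the reactant end of the path, with C7-C5 at 2.18 Å (bond order 0.32), C5-C4 at 2.07 Å (0.35).

How high is the top itself? The climb comes out as a 41.5 kcal/mol barrier in electronic energy above the minimum at the reactant end of the path at B3LYP-D3(BJ)/def2-SVP in the gas phase. The second level, on the same geometry, gives a 44.7 kcal/mol barrier in electronic energy above the minimum at the reactant end of the path at ωB97M-V/def2-TZVP//B3LYP-D3(BJ)/def2-SVP in the gas phase. The blind forecast of 36.0 kcal/mol for the barrier in electronic energy above the minimum at the reactant end of the path at B3LYP-D3(BJ)/def2-SVP in the gas phase was 5.5 kcal/mol too low.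

Which of the changes at C5 goes before the other? As for the sequence, the blind forecast that C5-C4 would change before C7-C5 along the path has the numbers leaning in its favour: they put C5-C4 ahead in its change of bond order, though not by enough on every measure for a firm call.

One question is left, the shape of the path from end to end. The forecast that the path would run in two stages does not hold: the path has a single stage.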